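How high is the barrier for this step on rhodium? That is the question for today, and the drawing comes first, start and then end.

`[Rh+2:1]<-1<-2<-3<-4(<-[n:5]5c(c6C(=O)CC(C)(C)Cc6nc5-c5[cH:4]cccn5)Cc5ccccc5)([O:6]C(=[O:3])C(C)(C)C)<-[c-]5(C)[c]4(C)[c]3(C)[c]2(C)[c]15C>>[Rh+2:1]1<-2<-3<-4<-5(<-[c]6(C)[c]5([c-]4([c]3([c]62C)C)C)C)(<-[O:6]=C(C(C)(C)C)[OH:3])<-[n:5]2c(-c3[c:4]1cccn3)nc1CC(C)(C)CC(c1c2Cc1ccccc1)=O`

In kind, the step is a metalation of an aromatic carbon by rhodium, with the proton passed to a bound carboxylate. Those few named atoms are the ones to watch in these notes. OrbMol v2 (a neural network potential) supplied the energies and structures.

First job: read what sits on the metal. At the start Rh1 carries pentamethylcyclopentadienyl and pivalate. O6 is the arm attached to Rh1, and O3 is the other oxygen on the same carboxylate carbon, with a tert-butyl group on that carbon too. The last ligand on Rh1 is N5, a nitrogen of a pyrimidine ring. That ring is fused to a cyclohexanone ring, which has a pair of methyl groups on one carbon. A benzyl group sits on the carbon beside N5. The carbon between the pyrimidine nitrogens carries a pyridine ring, and C4 is the pyridine carbon beside that junction, with H4 on it.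

Now the moving atoms. By the drawing, Rh1-C4 and H4-O3 form, and C4-H4 breaks. In the end drawing O3 carries the former H4, the acid stays on Rh1 through O6, and N5 and C4 both sit on the metal in a chelate ring.

The drawing leaves some things open. Does C4 touch the metal before the step begins? Though it is not drawn, at the start C4 is in contact with Rh1. Which form of the carboxylate sets the zero? The start is the form with one arm of the carboxylate free, and the cost of reaching it from the chelate is not counted. What charge does the whole carry? The whole is a singly charged cation, taken without a counterion.

Next, the shape at each point. How far has H4 travelled at the top? In the starting form C4-H4 is 1.09 Å, at the top of the barrier 1.32 Å, and H4-O3 is 1.34 Å at the top of the barrier and 0.98 Å in the final form. How far along is the new metal-carbon bond? At the top of the barrier Rh1-C4 reads 2.23 Å; it is 2.61 Å in the starting form and 2.03 Å in the final form. Does the proton cross in line? At the top of the barrier the angle C4-H4-O3 comes to 166°. Do the other holds on the metal move? Rh1-N5 is 2.13 Å at the top of the barrier, against 2.14 Å in the starting form and 2.12 Å in the final form, and Rh1-O6 stands at 2.09 Å at the top of the barrier, against 2.04 Å in the starting form and 2.16 Å in the final form. What angles does C4 make at the metal? The angle N5-Rh1-C4 is 76° at the top of the barrier and 78° in the final form, and the angle O6-Rh1-C4 measures 100° at the top of the barrier.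

OrbMol v2 aims to copy ωB97M-V/def2-TZVPD, and a small network taught at that level on similar steps corrected its electronic energies. On to the energies, then, and back to the opening question. Barriers count from the starting minimum, in gas-phase electronic energy. The path crosses a saddle point 6.7 kcal/mol above the start. A single initial conformer underlies the barrier. The end lies 10.6 kcal/mol below the start, and that leaves 17.3 kcal/mol for the reverse step. One last note for the margin: the electronic energies include no zero-point energy, and a hydrogen moves in this step.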